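The forecaster's first thought on seeing `c1cc(C(=O)O)ccc1Cn1c([c:1](nc1CCCC)[Cl:2])COC(C)=O.C1CC[NH:3]C1>>C1C[NH+:3](CC1)[c:1]1c(n(c(CCCC)n1)Cc1ccc(cc1)C(=O)O)COC(=O)C.[Cl-:2]` concerned the charges on the product side. The change drawn is an attack of a neutral amine at a chlorine-bearing heteroaryl carbon. The substrate as drawn holds a five-membered ring with two nitrogens, a butyl chain, an ester group on a methylene arm, and a benzyl group that bears a carboxylic acid. Two bonds change: C1-N3 forms and C1-Cl2 breaks.

The forecaster reasoned that with no base to remove the proton the product would be an ammonium ion paired with a chloride ion. The forecaster argued that only the attraction within that pair would offset the separation of charge, and it thought this should make the step costly. The forecaster judged the imidazole ring to be electron rich and expected little help from it. The forecaster thought the pyridine-like nitrogen next to C1 would make that carbon somewhat electrophilic, but it judged this activation much weaker than that of a nitro group or a pyrimidine ring. It reasoned that the amine must be substantially bonded before the ring could release chloride. At the saddle point C1-N3 should therefore be fairly short, and C1-Cl2 should be well stretched as chloride develops its charge. The forecaster thought that the departing chloride could lean toward the acidic proton on N3, and that this contact should lower the energy somewhat. The forecaster concluded on a barrier from the poor activation, the charge separation and this contact.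

The zero is the complex of both partners, with gas-phase electronic energy. The neural network potential OrbMol v2 yielded geometries and energies. The step as drawn has a reaction energy of -18.4 kcal/mol, between the path's two minima, the products staying together as an ion pair. The computation shows a barrier of 36.6 kcal/mol. The blind guess of 43.0 kcal/mol for the barrier lies 6.4 kcal/mol over the calculated value. Just one starting arrangement and conformer of the partners was followed.

GFN2-xTB yielded the Wiberg bond orders and the charges. Between the two partners, the pyrrolidine has given up electron density at the transition state, and the substrate has taken up electron density at the saddle point.

The finished bond to nitrogen appears as C1-N3 at 1.44 Å at the path's end. The forming bond shows a bond order of 0.52 for C1-N3 at the transition state and C1-N3 at 1.77 Å in the transition state. The forecast of 1.65 Å for C1-N3 is 0.12 Å shorter than the calculated value.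

The substrate carries C1-Cl2 at 1.72 Å at the path's reactant end. The breaking bond has a bond order of 0.71 for C1-Cl2 in the transition structure and C1-Cl2 at 1.94 Å in the transition state. The guess of 2.30 Å for C1-Cl2 is 0.36 Å longer than the calculated value. The potential was built to copy ωB97M-V in def2-TZVPD. The energy of the saddle point was lowered by three tenths of a kcal/mol, to agree with DFT on like steps.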